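Start with the bonds in `C[C:4]1(C)[S:2][CH:8]=[CH:5][CH:9]=[C:1]1CC#N>>C[C:4](C)=[C:1](CC#N)/[CH:9]=[CH:5]\[CH:8]=[S:2]`: S2-C4 has to break, and no two atoms that stand apart on the left get joined on the right. The step drawn here, read from left to right, is a six-electron ring opening of a 2H-thiopyran, in which the bond from sulfur to the saturated ring carbon breaks, to an open-chain thiocarbonyl compound with a cis middle double bond. What do you have on the left? You have a six-membered ring of five carbons and one sulfur, running S2, C8, C5, C9, C1, C4 and back to S2, with two double bonds in it, C5-C8 and C1-C9. What do you have on the right? You have one open chain of the same atoms, with S2 at one end and C4 at the other. Which other bonds change in the drawing? C1-C9 drops to a single bond. C5-C8 drops to a single bond. S2-C8 rises to a double bond, C9-C5 rises to a double bond, and C4-C1 rises to a double bond. You can count three double bonds on the right, where the ring had two. What sits at the atoms involved? C4 carries two methyl groups, and C1 carries a cyanomethyl group. C8, C5 and C9 each carry one hydrogen. S2 carries no substituent, and on the right C8 is its one neighbour.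

For both reaction energies the reactant side's energy is taken off the product side's: a difference between the reactant and the product, each at its lowest located minimum; in this class one molecule becomes another; energies, geometries and harmonic frequencies alike come from B3LYP-D3(BJ)/def2-SVP, gas phase; each species counts as an ideal gas at 1 atm, 298.15 K. The correction of this step is -3.6 kcal/mol: its reaction energy is 18.3 kcal/mol in electronic energy and 14.7 kcal/mol in free energy. Zero-point energy and thermal enthalpy give -0.4 kcal/mol of the correction, the entropy term -3.2 kcal/mol. Across all classes, over 14,077 computed steps in which one molecule becomes another (none larger than 26 non-hydrogen atoms), the median correction is 0.0 kcal/mol, four in five from -1.7 kcal/mol to +2.8 kcal/mol; without a class to go by, the estimate is the electronic reaction energy itself, give or take 2.8 kcal/mol. Within the class, over 290 counted steps, the correction has its median at -2.8 kcal/mol; -3.5 kcal/mol to -2.0 kcal/mol holds four of five; this step's own correction lies under that range. With the class known, take 2.8 kcal/mol off a further step's electronic reaction energy to get the one in free energy, with a margin of 0.8 kcal/mol, as far as that range reaches from the median; neither margin says how accurate a reaction energy is at this level: each measures the spread of the correction. On this step the coarser rule adds nothing: 18.3 kcal/mol against 14.7 kcal/mol computed, 3.6 kcal/mol apart, outside the coarser rule's margin of 2.8 kcal/mol. With the class known, 18.3 kcal/mol less 2.8 kcal/mol comes to 15.5 kcal/mol, which leaves 0.8 kcal/mol to the computed 14.7 kcal/mol, inside the class's margin of 0.8 kcal/mol; here the class's rule comes nearer; a step beyond the end of the class's range that lies nearer the median can still lie inside the class's margin, which is that range's longer side.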